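`C[C:8](=[O:5])[O:1][CH2:3][CH2:2]c1cccc(C#N)c1`

What happens to the bonds of this ester on the way to its two products, and how high is the barrier? C2 bears the benzene ring with its cyano group and the hydrogen H2. C3 is the methylene carbon next to C2 and bears the ester oxygen O1. O1 is joined to the carbonyl carbon C8, and C8 carries a methyl group and the carbonyl oxygen O5. The reaction as drawn is `C[C:8](=[O:5])[O:1][CH2:3][CH2:2]c1cccc(C#N)c1>>C[C:8]([OH:5])=[O:1].N#Cc1cccc([CH:2]=[CH2:3])c1`. As drawn, from left to right, this step is an ester pyrolysis (syn elimination of an acid from a carboxylic or carbonic ester).

H2-O5 forms, and H2-C2 and C3-O1 break. In the drawn products C2-C3 and C8-O1 are double bonds, C8-O5 is a single bond, and the acid carries the former H2 on O5. The reacting atoms H2, C2, C3, O1, C8 and O5 form a ring of six atoms at the transition state.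

The forecaster reasoned that H2 would leave C2 while H2-O5 would become short only late in the transfer, so H2-C2 should change before H2-O5. The forecaster pictured a cyclic elimination with H2 roughly midway between C2 and O5 and C3-O1 partly broken, and it concluded that the transition state would be central. The path should run in a single stage through one transition state with no intermediate. The forecaster argued that strong bonds would break at once, and that the benzene ring would ease the barrier by conjugation with the new alkene. The cyano group should ease the transfer of H2 slightly.

Now to the calculation: the level is B3LYP-D3(BJ)/def2-SVP in the gas phase and the energies are given in electronic energy, unless something else is named; a barrier is counted from the minimum at the reactant end of the path. Throughout, bond orders are Wiberg bond orders in the IAO basis and charges are IAO charges.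

Where does the transition state lie? The transition state lies at 48% of the stretch of the path in which the bonds change. Look at H2 and at C3-O1: 48% into the stretch of the path in which the bonds change, the electronic energy at B3LYP-D3(BJ)/def2-SVP in the gas phase stands at 43.5 kcal/mol above the minimum at the reactant end of the path; H2-O5 is 1.22 Å long (bond order 0.43), H2-C2 is 1.40 Å long (0.39), C3-O1 is 1.85 Å long (0.48). As for the position of this saddle point, the blind forecast that the transition state would be central holds: judged by how far the bond changes have come at the transition state, 54% on average (under 40% early, over 60% late), the transition state is central; the per cent of the stretch says where it lies on the way, which is another measure.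

How high is the barrier? The calculation gives a 47.4 kcal/mol barrier in electronic energy above the minimum at the reactant end of the path at ωB97M-V/def2-TZVP//B3LYP-D3(BJ)/def2-SVP in the gas phase. The path's own figure is a 43.5 kcal/mol barrier in electronic energy above the minimum at the reactant end of the path at B3LYP-D3(BJ)/def2-SVP in the gas phase. The blind forecast of 42.0 kcal/mol for the barrier in electronic energy above the minimum at the reactant end of the path at B3LYP-D3(BJ)/def2-SVP in the gas phase lies 1.5 kcal/mol under the calculated value and counts as a hit.

Do H2-O5 and C3-O1 change together or one after the other? Along the path H2-O5 and C3-O1 change together. For the bonds at H2, H2-C2 reaches half of its change at 45% of the stretch of the path in which the bonds change; H2-O5 reaches half of its change at 47% of that stretch. The blind forecast that H2-C2 would change before H2-O5 along the path stays open: the calculation does not settle it. On the form of the path, the forecast that the path would run in one stage holds: the path has a single stage.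

Look next at O5 and H2: 73% into the stretch of the path in which the bonds change, the electronic energy at B3LYP-D3(BJ)/def2-SVP in the gas phase stands at 32.3 kcal/mol above the minimum at the reactant end of the path; H2-O5 is 0.99 Å long (bond order 0.73), H2-C2 is 1.75 Å long (0.09), C3-O1 is 2.03 Å long (0.18). The point at 73% of that stretch is not the path's end: its energy stands 24.0 kcal/mol above the minimum at the product end of the path. The step has a reaction energy in electronic energy between the minima at the two ends of the path at B3LYP-D3(BJ)/def2-SVP in the gas phase that comes to 8.3 kcal/mol.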